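Notes to self on the ring closure of `C=C/C=C/COC/C=C/C=O` to `O=C[C@@H]1CC=C[C@H]2COC[C@@H]12`. What the forecaster could see: the two structures, the list of bonds that change, the level and the medium. What it could not see: any computed length, bond order or energy.

Reading the drawing with labels, `O=C/[CH:1]=[CH:4]/COC/[CH:5]=[CH:3]/[CH:9]=[CH2:7]>>O=C[C@@H:1]1[CH2:7][CH:9]=[CH:3][C@H:5]2COC[C@H:4]21`. The four carbons C5, C3, C9 and C7 make up the diene. C1 and C4 are the alkene carbons, and C1 carries the aldehyde group. C4 and C5 are linked through a chain of three atoms with the oxygen in the middle. C7-C1 forms and C5-C4 forms. In the drawn product a six-membered carbon ring is fused to a five-membered ring that holds the oxygen.

Now the forecast. The forecaster reasoned that the aldehyde group makes C4 the electron-poorer end of the alkene, so that the bond to C4 should be the more advanced one. It reasoned further that the chain should bring C4 and C5 close while the free ends are still apart. With both effects on one bond, the forecaster expected C5-C4 to be clearly shorter than C7-C1 at the saddle point. For the barrier, the forecaster thought that the aldehyde group would bring it down. It also expected the folding of the extended chain to add some cost, since the energy is counted from the most stable conformer. The forecaster judged that the pi systems would be only partly rearranged, and its guess for the position of the transition state was central.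

On to the calculation, geometry to begin with. The saddle point has the shape cis, with the aldehyde group s-trans to the reacting double bond beside it, and a single imaginary frequency of 446i cm-1. At the free ends, the optimised structure shows a C7-C1 distance of 2.31 Å at the transition state. The forecast of 2.45 Å for C7-C1 was 0.14 Å too long, which counts as a hit. At the tethered ends it shows a C5-C4 distance of 2.16 Å. For this second distance, the forecast of 2.15 Å for C5-C4 was 0.01 Å too short, which counts as a hit.

Next question: how high is the climb? Convention for my own later reading: unless something else is named, an energy here is an electronic energy with zero-point energy at ωB97M-V/def2-TZVP on geometries from B3LYP-D3(BJ)/def2-SVP in the gas phase, and a barrier is counted from the reactant at its lowest located minimum. The calculation finds a barrier of 25.6 kcal/mol in electronic energy with zero-point energy above the reactant at its lowest located minimum at ωB97M-V/def2-TZVP//B3LYP-D3(BJ)/def2-SVP in the gas phase. As to that height, the blind forecast of 23.0 kcal/mol for the barrier in electronic energy with zero-point energy above the reactant at its lowest located minimum at ωB97M-V/def2-TZVP//B3LYP-D3(BJ)/def2-SVP in the gas phase was 2.6 kcal/mol too low. The other side of the profile is a reaction energy of -31.9 kcal/mol in electronic energy with zero-point energy between the separate, relaxed molecules of the two sides at ωB97M-V/def2-TZVP//B3LYP-D3(BJ)/def2-SVP in the gas phase.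

Remaining question: how far have the bonds come at the saddle point? A definition to keep in mind: charges are IAO charges and bond orders are Wiberg bond orders in the IAO basis, at B3LYP-D3(BJ)/def2-SVP. Of the two new bonds, C7-C1 stands at 32% of its change in bond order at the transition state, and C5-C4 stands at 39% of its change in bond order. On average the two forming bonds stand at 36% of their change in bond order. Concerning where the saddle point lies on the path, the blind forecast that the transition state would be central does not hold: the transition state is early.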